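Ethyl member: `CC/[C:6](=[N:3]\C)[C:1](C)=[N+:7]=[N-:2]>>CC[c:6]1[n:3](C)[n:2][n:7][c:1]1C`

Dimethoxymethyl member: `COC(OC)/[C:6](=[N:3]\C)[C:1](C)=[N+:7]=[N-:2]>>COC(OC)[c:6]1[n:3](C)[n:2][n:7][c:1]1C`

Taken from left to right as drawn, the one reaction is a ring closure of an alpha-diazoimine to a 1,2,3-triazole and so is the other.

The ethyl member has an ethyl group on C6 where the dimethoxymethyl member has a dimethoxymethyl group, and that is the single change between the two reactions. On the left-hand side of each stands an open chain: C6 is double-bonded to N3, which bears a methyl group, and single-bonded to C1, which bears a methyl group and the diazo unit of N7 and N2. N7 carries a formal positive charge, N2 a formal negative one. On the right-hand side of each stands a triazole, a five-membered ring with no formal charges. Its ring atoms run C6, N3, N2, N7, C1 and back to C6. The right-hand side has one bond that the left-hand side lacks: N3-N2, which closes the ring. The imine double bond N3-C6 is gone as drawn, and C6-C1 gains double-bond character. The changed group sits directly on C6 on both sides, so it stands on an atom whose bonds change, next to N3 and C1. In the dimethoxymethyl member, the carbon attached to C6 bears a hydrogen and two methoxy groups.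

Lower means more negative or less positive, and a lower member is named only where the two differ by more than 1.0 kcal/mol; the four reaction energies are electronic energies, computed at B3LYP-D3(BJ)/def2-SVP; the same structures, those optimised in the gas phase, are used in both media; right-hand side less left-hand side, taken between the reactant and the product, each at its lowest located minimum: that is either member's reaction energy.

In the gas phase, -26.0 kcal/mol is computed as the reaction energy of the ethyl member, -28.9 kcal/mol as that of the dimethoxymethyl member; the dimethoxymethyl member's reaction energy is the lower of the two, by 2.9 kcal/mol.

The ethyl member has a reaction energy of -28.4 kcal/mol in a conductor-like polarizable continuum model of toluene, the dimethoxymethyl member one of -30.2 kcal/mol; the dimethoxymethyl member's reaction energy is the lower of the two, by 1.8 kcal/mol.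

On paper, the dimethoxymethyl member's reaction forwards and the ethyl member's backwards add up to an exchange, whose energy is the dimethoxymethyl member's reaction energy less the ethyl member's.

The shifts from the gas phase to the conductor-like model of toluene are -2.4 kcal/mol (the ethyl member) and -1.3 kcal/mol (the dimethoxymethyl member); the difference was -2.9 kcal/mol and becomes -1.8 kcal/mol: a change of 1.1 kcal/mol.

In this class, where 31 pairs of 31 reactions are counted, the median sizes are 2.3 kcal/mol for the shift of a reaction energy and 0.5 kcal/mol for the change of a difference; in eight pairs out of ten the change stays at 0.8 kcal/mol or less; a lower member is named in the gas phase in 23 pairs; in the conductor-like model of toluene that member stays lower in 23, gives way in none, and the call is too close in none; that count includes this pair.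

For one more pair from the class, no correction is applied: the difference in the gas phase is taken over in the conductor-like model of toluene, and eight times out of ten that misses by 0.8 kcal/mol or less; of the 23 ranked pairs the ranking survives in 23; single reaction energies are shifted at least twice as much, 2.3 kcal/mol against 0.5 kcal/mol in the median; whether the continuum model is right in itself, these counts do not say.

For this pair the rule is off by 1.1 kcal/mol, a miss outside the 0.8 kcal/mol that covers eight pairs in ten; the dimethoxymethyl member stays the lower member, in the gas phase and in the conductor-like model of toluene.

How often such an estimate holds was counted on some computed cases of the class; for further cases it may hold less often.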